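Given `Cl[C:1]([CH:6]=[CH2:7])=[CH2:9].CC/[CH:4]=[N:2]/C>>CC[C@@H:4]1[CH2:9][C:1](Cl)=[CH:6][CH2:7][N:2]1C`, how high is the barrier, and what does the transition state look like?

Seeing only the structures, the forecaster thought that nothing activates this imine. Before we follow that thought, let us read the drawing together. C1 carries the chlorine and is bonded to C9 and C6, and C6 is bonded to C7, so C9 and C7 are the two ends of the diene. On the other side, C4 carries the ethyl group and N2 carries the methyl group. C9-C4 and C7-N2 form, and a six-membered ring closes through C1, C6, C7, N2, C4 and C9. C1-C6 rises to a double bond, while C9-C1, C6-C7 and C4-N2 each drops to a single bond.

The step drawn here, read from left to right, is a hetero-Diels-Alder reaction of a diene with a heterodienophile.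

Partner A is `[CH2:7]=[CH:6][C:1](=[CH2:9])Cl`, which bears C1, C6, C7 and C9, and partner B is `CC/[CH:4]=[N:2]/C`, which bears N2 and C4.

Now back to the forecast. The forecaster reasoned that an imine left unactivated should be a poor dienophile. It expected a climb well above that of an activated dienophile. The forecaster assumed that C4 would be the electrophilic end of the double bond. It reasoned that the lone pairs of the chlorine should push electron density toward C9. The forecaster concluded that C9-C4 would be clearly the more advanced bond at the transition state. It pictured nitrogen as a reluctant acceptor of a new bond from C7, and it expected C7-N2 to be noticeably longer than C9-C4. The forecaster judged that the transition state would be central.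

Now the calculation takes over, one question at a time. Start with the carbon-carbon bond being made. The computed path ends with C9-C4 measuring 1.55 Å at the product end of the path, against C9-C4 measuring 2.50 Å at the transition state. The forecast of 2.15 Å for C9-C4 was 0.35 Å too short.

Next comes the carbon-nitrogen bond being made, with C7-N2 measuring 1.46 Å at the product end of the path, against C7-N2 measuring 1.91 Å at the transition state. The forecast of 2.45 Å for C7-N2 was 0.54 Å too long.

By bond order is meant the Wiberg bond order in the IAO basis, by charge the IAO charge, at B3LYP-D3(BJ)/def2-SVP. How far along are the new bonds? The optimised structure has a bond order of 0.25 for C9-C4 at the transition state and a bond order of 0.50 for C7-N2. The diene's chain shows a bond order of 1.33 for C1-C6, a bond order of 1.56 for C9-C1 and a bond order of 1.38 for C6-C7. In the imine stands a bond order of 1.58 for C4-N2. Measured against the whole path, C9-C4 has made 25% of its change in bond order, and C7-N2 has made 49% of its change in bond order. The forecast that C9-C4 would be clearly the more advanced bond does not hold: C7-N2 is both further along and shorter. The two forming bonds have made 37% of their change in bond order on average. The blind forecast that the transition state would be central does not hold: this is an early transition state.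

Turning to charge, partner A has taken up 0.09 e of charge at the transition state, and partner B has given up 0.09 e of charge at the transition state. The frontier orbitals are the next thing to look at. The gap from the HOMO of partner A to the LUMO of partner B at B3LYP-D3(BJ)/def2-SVP, 6.8 eV, is larger than the gap from the HOMO of partner B to the LUMO of partner A at B3LYP-D3(BJ)/def2-SVP, 5.4 eV.

Now for the energies, and one convention to keep in mind: unless the sentence names something else, read every energy as electronic energy at ωB97M-V/def2-TZVP on geometries from B3LYP-D3(BJ)/def2-SVP in the gas phase and every barrier as measured from the separated molecules. What does reaching the transition state cost each partner, and what comes back from their contact? The 21.9 kcal/mol of electronic energy to distort partner A, the 7.3 kcal/mol of electronic energy to distort partner B and the electronic interaction energy of -11.8 kcal/mol between them add up to the barrier of 17.4 kcal/mol in electronic energy above the separated molecules at B3LYP-D3(BJ)/def2-SVP in the gas phase.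

The step as a whole comes with a -33.8 kcal/mol reaction energy in electronic energy between the separate, relaxed molecules of the two sides at ωB97M-V/def2-TZVP//B3LYP-D3(BJ)/def2-SVP in the gas phase.

That leaves your question about the height of the climb, where the calculation arrives at a barrier that comes to 23.0 kcal/mol in electronic energy above the separated molecules at ωB97M-V/def2-TZVP//B3LYP-D3(BJ)/def2-SVP in the gas phase. The blind forecast of 30.0 kcal/mol for the barrier in electronic energy above the separated molecules at ωB97M-V/def2-TZVP//B3LYP-D3(BJ)/def2-SVP in the gas phase was 7.0 kcal/mol too high.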